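What sits on the atoms that react here, and which bonds are different once the ring has closed?

Let us start from the groups at the reacting atoms in the reaction as drawn, `C/[CH:7]=[CH:4]/[N-:6][N+:5]#[C:2]c1ccc([N+](=O)[O-])cc1>>C[C@@H:7]1[CH:4]=[N:6][N:5]=[C:2]1c1ccc([N+](=O)[O-])cc1`.

The step drawn here, read from left to right, is a 1,5-electrocyclisation of an N-vinyl nitrile imine.

On the left stands one open chain of five atoms in a row, C2, N5, N6, C4 and C7, with a substituent at each end. C2 carries a para-nitrophenyl group and has no hydrogen. C7 carries a methyl group and one hydrogen, and C4 carries one hydrogen. N5 bears a formal positive charge and N6 a formal negative charge, and neither nitrogen has a hydrogen or any other substituent. The molecule is neutral overall. C2 is triply bonded to N5, and C4 is doubly bonded to C7, with the methyl group and N6 drawn trans across that double bond.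

The product on the right is a five-membered ring that holds both nitrogens side by side, and neither of them bears a formal charge there. One bond is new: C2-C7 forms, joining the two ends of the chain and closing the ring. No bond between any two atoms is gone. C4-C7 drops to a single bond, and N6-C4 rises to a double bond. C2-N5 is drawn double in the product, where the reactant has it triple. C7 ends with four single bonds, to C2, C4, the methyl carbon and its hydrogen, and the product is drawn with one defined configuration at this centre.

A reaction energy is the difference between the reactant and the product, each at its lowest located minimum; all energies are electronic energies in the gas phase; the two levels differ in how the energy is computed, not in the structures: the geometries are those of B3LYP-D3(BJ)/def2-SVP.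

From B3LYP-D3(BJ)/def2-SVP to ωB97M-V/def2-TZVP this step's reaction energy goes from -35.5 kcal/mol to -49.8 kcal/mol; that is a shift of -14.3 kcal/mol.

Within the class, over 153 counted steps, the shift has its median at -11.4 kcal/mol; -12.7 kcal/mol to -10.4 kcal/mol holds eight of ten; this step, one of those counted, lies under that span.

Given a further step of the class, its reaction energy at B3LYP-D3(BJ)/def2-SVP less 11.4 kcal/mol stands for the one at ωB97M-V/def2-TZVP, usually to within 1.3 kcal/mol, that span's farthest reach from its median; such a margin covers the move from one level to the other and says nothing of the error left at the second.

This step by the rule: -35.5 kcal/mol less 11.4 kcal/mol comes to -46.9 kcal/mol; the calculation at ωB97M-V/def2-TZVP has -49.8 kcal/mol, a gap of 2.9 kcal/mol, outside the margin; taken over unchanged, the value at B3LYP-D3(BJ)/def2-SVP would lie 14.3 kcal/mol from the one at ωB97M-V/def2-TZVP.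

How often such an estimate holds was counted on some computed cases of the class; for further cases it may hold less often.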